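What happens between these two molecules, and what is the barrier?

Start with the groups, as they stand in the drawing: `c1c(O)c2c(c(c1)O)C(=O)C=C(C2=O)[C@H](OC(=O)/[CH:1]=[CH:8]/CCC=C)CC=C(C)C.[cH:5]1[cH:2][cH:3][cH:7]o1>>c12c(C(C=C(C1=O)[C@@H](CC=C(C)C)OC([C@@H:1]1[C@@H:8](CCC=C)[C@H:7]3O[C@@H:5]1[CH:2]=[CH:3]3)=O)=O)c(O)ccc2O`. In the substrate, C8 and C1 are joined by a double bond, and each carries one hydrogen. C1 bears the ester group, whose oxygen sits on a carbon that also holds a quinone ring system. C8 bears a chain that ends in a terminal alkene. In the furan, C7 and C5 are the two ring carbons bonded to oxygen, each with one hydrogen, and C3 and C2 lie between them.

Comparing the two sides of the drawing, two bonds form: C8-C7 and C1-C5. C8-C1 falls to a single bond, as do C7-C3 and C2-C5, while C3-C2 rises to a double bond. The reaction is a Diels-Alder reaction.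

The two ends of the alkene carry different groups, which raises some questions. Which of the two new bonds has come further at the transition state? How far have the bonds of the alkene and the furan ring changed there? Which partner gives up charge?

One note on terms: the charges and the Wiberg bond orders come from GFN2-xTB. The energies and geometries rest on OrbMol v2, which is a neural network potential. The potential stands in for ωB97M-V with def2-TZVPD. A small network taught on similar steps at the potential's target DFT level corrected geometries and energies alike.

C8-C7 at the saddle, 1.97 Å, is shorter than C1-C5, 2.31 Å. The bond orders at this saddle point are a C8-C7 bond order of 0.46 at the transition state and a C1-C5 bond order of 0.26. The alkene of the substrate shows a C8-C1 bond order of 1.40. Inside the furan ring the calculation finds a C7-C3 bond order of 1.28, a C3-C2 bond order of 1.54 and a C2-C5 bond order of 1.35. As for the charge, the furan has given up electron density at the transition state, and the substrate has taken up electron density at the saddle point.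

That leaves your question about the energy. For the energies, barriers are counted from the complex of the two partners, as gas-phase electronic energy. This step has a 26.6 kcal/mol barrier. Comparing the two sides gives an energy change of -5.3 kcal/mol, from one end of the path to the other. A single arrangement and conformer of the partners was followed, and a lower one may exist. The carbonyl group on the alkene lies under the diene (endo), and the other approach is not told here.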